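`C[CH:8]1OC(=O)[CH:9]=[C:2]1[OH:5]`

A hydroxyl group sits on C2, a methyl group and the ring oxygen on C8, and the lactone carbonyl carbon on C9 in the reaction `C[CH:8]1OC(=O)[CH:9]=[C:2]1[OH:5]>>[H]/[O+:5]=[C-:2]/[CH:9]1C(=O)O[CH:8]1C`. Sorted by what happens to the bonds, this step stands with steps that start from one molecule, from a public data set, recomputed alike, in which likewise a carbon-carbon bond forms, a carbon-carbon bond breaks, a carbon-oxygen single bond becomes a double bond and a carbon-carbon double bond becomes a single bond. The class takes in which changing bonds share an atom and leaves out all else in a structure; in size the members go up to 10 non-hydrogen atoms. The reactant is a five-membered unsaturated lactone in which C2 and C9 share the ring double bond and C2 is also bonded to C8; C8 and C9 each carry one hydrogen. The ring is closed by the ester link from the ring oxygen to the carbonyl carbon. The step takes C8 from C2 to C9: C8-C2 breaks and the new bond C8-C9 forms. C2-C9 drops to a single bond and C2-O5 rises to a double bond. At the saddle point three of the four labelled atoms, C2, C8 and C9, form a ring, and O5 lies outside it. The product holds a new four-membered lactone ring of C8, C9, the carbonyl carbon and the ring oxygen. C9 bears C2 outside this ring. C2 now has a formal negative charge and two neighbours, C9 and O5; O5 has a formal positive charge and bears one hydrogen. Geometries from B3LYP-D3(BJ)/def2-SVP; on them electronic energies in the gas phase, barriers from the minimum at the reactant end of the path. Between M06-2X/def2-TZVP and ωB97M-V/def2-TZVP this step's barrier moves by -1.9 kcal/mol: from 89.6 kcal/mol to 87.7 kcal/mol. That move has a median of -1.0 kcal/mol in its class (73 steps computed alike) and runs from -1.7 kcal/mol to 0.0 kcal/mol in eight of ten: this step lies under the lower end of that span. In eight of ten or more of these steps the class's median, added to the barrier at M06-2X/def2-TZVP, gave the barrier at ωB97M-V/def2-TZVP to within 1.0 kcal/mol: on a next step of the class computed alike allow for that much. 1.9 kcal/mol is this step's miss with nothing added, 0.9 kcal/mol its miss with the median added (89.6 kcal/mol gives 88.6 kcal/mol, against 87.7 kcal/mol at ωB97M-V/def2-TZVP); the second is within the allowance; that allowance is the span's longer side from the median: a step can lie beyond the end nearer the median and within the allowance. This step is one of the 73 steps counted.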